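`CC(C)[S@:1](=[O:8])[S:5][CH2:2]c1ccc(C#N)cc1`

This reaction needs one bond made, H2-O8, and two broken, H2-C2 and S5-S1: `CC(C)[S@:1](=[O:8])[S:5][CH2:2]c1ccc(C#N)cc1>>CC(C)[S:1][OH:8].N#Cc1ccc([CH:2]=[S:5])cc1`. As drawn, from left to right, this step is a syn elimination of a thiosulfinate over five centres, giving a thiocarbonyl compound and a sulfenic acid. The starting material is `CC(C)[S@:1](=[O:8])[S:5][CH2:2]c1ccc(C#N)cc1`. S1 is a stereocentre as drawn, and it carries three groups: an isopropyl group, the oxygen O8 on a drawn double bond, and the second sulfur, S5. S5 has one further neighbour, the methylene carbon C2. C2 carries two hydrogens, of which H2 is the one that moves, and a benzene ring with a cyano group para to C2. The oxygen that receives H2 sits on S1, the carbon that gives it up sits on S5, and the two sulfurs are joined by the S5-S1 bond that breaks. At the saddle point the reacting atoms H2, O8, S1, S5 and C2 form a ring of five atoms. Two molecules come out of the step. One is the sulfenic acid `CC(C)[S:1][OH:8]`, in which O8 now bears the former H2 and S1 bears the isopropyl group and O8. The other is the thiocarbonyl compound `N#Cc1ccc([CH:2]=[S:5])cc1`, in which C2 bears one hydrogen and the ring. C2-S5 rises to a double bond, and S1-O8 drops to a single bond. Electronic energies in the gas phase, barriers from the reactant at its lowest located minimum; both levels on geometries from B3LYP-D3(BJ)/def2-SVP. +10.5 kcal/mol: by so much this step's barrier moves from B3LYP-D3(BJ)/def2-SVP, 14.7 kcal/mol, to ωB97M-V/def2-TZVP, 25.2 kcal/mol. In its class 96 steps are computed alike, median move +10.6 kcal/mol; eight of ten are found in the span from +9.5 kcal/mol to +11.8 kcal/mol: this step lies inside that span. What carries over to a next step computed alike is the barrier at B3LYP-D3(BJ)/def2-SVP plus the class's median, with an allowance of 1.2 kcal/mol, as an estimate of the barrier at ωB97M-V/def2-TZVP: among the steps counted the allowance covered eight of ten or more. With nothing added this step's barriers at B3LYP-D3(BJ)/def2-SVP and at ωB97M-V/def2-TZVP lie 10.5 kcal/mol apart; adding the median gives 25.3 kcal/mol and leaves 0.1 kcal/mol: within the allowance. This step does not belong to the 96 steps counted.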